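`CO[CH2:1][C@@H:8](C)[O:5][CH:6]=[O:7]`

The drawn structures show the groups at once. C1 carries a methoxy group and the hydrogen H1. Its neighbour C8 carries a methyl group and the formate oxygen O5, which is joined to C6, and C6 is doubly bonded to O7. The step as drawn is `CO[CH2:1][C@@H:8](C)[O:5][CH:6]=[O:7]>>CO/[CH:1]=[CH:8]\C.[O:5]=[CH:6][OH:7]`. The step drawn here, read from left to right, is an ester pyrolysis (syn elimination of an acid from a carboxylic or carbonic ester).

Reading the two sides against each other, H1-O7 forms, H1-C1 breaks and C8-O5 breaks. C1-C8 rises to a double bond, O5-C6 rises to a double bond and C6-O7 drops to a single bond. The six atoms H1, C1, C8, O5, C6 and O7 form the ring of the transition state.

The forecaster reasoned that C8 would acquire some positive character as C8-O5 stretched, and that a secondary centre would tolerate this moderately well. The forecaster expected the methoxy group on C1 to conjugate with the forming double bond and to lower the transition state somewhat. The formate should also take up hydrogen slightly more readily, and the forecaster concluded that the barrier would lie below that of a plain alkyl ester. O7 would have to close in on H1 first, so the forecaster expected H1-O7 to change before H1-C1. The forecaster reasoned that the cleavage of C8-O5 would be advanced with the hydrogen not yet moved, and it concluded that the transition state would be central. The path was expected to cross a single saddle in one stage.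

For the energies along the path, the level is B3LYP-D3(BJ)/def2-SVP in the gas phase and the energies are given in electronic energy, unless something else is named; a barrier is counted from the minimum at the reactant end of the path. The bond orders are of Wiberg's kind, in the IAO basis.

The bonds to watch are those at H1 and at O5: at 1% of the stretch of the path in which the bonds change the electronic energy at B3LYP-D3(BJ)/def2-SVP in the gas phase is 14.9 kcal/mol above the minimum at the reactant end of the path, with H1-O7 at 1.96 Å (bond order 0.03), H1-C1 at 1.09 Å (0.90), C8-O5 at 1.62 Å (0.80).

Where does the transition state lie? The transition state comes at 68% of the stretch of the path in which the bonds change. Here the atoms to read are H1, O7, C8 and O5: at 68% of the stretch of the path in which the bonds change the electronic energy at B3LYP-D3(BJ)/def2-SVP in the gas phase is 46.0 kcal/mol above the minimum at the reactant end of the path, with H1-O7 at 1.37 Å (bond order 0.31), H1-C1 at 1.28 Å (0.52), C8-O5 at 2.14 Å (0.27).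

The climb to this saddle comes out as a 51.6 kcal/mol barrier in electronic energy above the minimum at the reactant end of the path at ωB97M-V/def2-TZVP//B3LYP-D3(BJ)/def2-SVP in the gas phase. On the path's own geometry the calculation finds a 46.0 kcal/mol barrier in electronic energy above the minimum at the reactant end of the path at B3LYP-D3(BJ)/def2-SVP in the gas phase. The blind forecast of 41.0 kcal/mol for the barrier in electronic energy above the minimum at the reactant end of the path at B3LYP-D3(BJ)/def2-SVP in the gas phase was 5.0 kcal/mol too low.

As to its position, the blind forecast that the transition state would be central holds: judged by how far the bond changes have come at the transition state, 52% on average (under 40% early, over 60% late), the transition state is central; the per cent of the stretch says where it lies on the way, which is another measure.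

Do the bonds at H1 and C8-O5 change together or one after the other? C8-O5 reaches half of its change at 57% of the stretch of the path in which the bonds change; H1-C1 reaches half of its change at 69% of that stretch; H1-O7 reaches half of its change at 71% of that stretch. At the transition state, H1-O7 is less advanced than C8-O5, and at the transition state, H1-C1 is less advanced than C8-O5. The blind forecast that H1-O7 would change before H1-C1 along the path stays open: the calculation does not settle it.

Now the shape of the path. The forecast that the path would run in one stage holds: the path has a single stage.

The point at 68% of the stretch of the path in which the bonds change is not the path's end: its energy stands 37.9 kcal/mol above the minimum at the product end of the path. Between the two ends of the path, the calculation gives a reaction energy of 8.1 kcal/mol in electronic energy between the minima at the two ends of the path at B3LYP-D3(BJ)/def2-SVP in the gas phase.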